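The question is in which two ways `CCCC#[N+][S-]` and `C=Cc1ccco1` can join, and how the two resulting paths compare at their transition states.

In `CCC[C:1]#[N+:2][S-:5]` a propyl chain sits on C1, C1 is triple-bonded to N2, and S5 stands on N2, with the positive formal charge on N2 and the negative one on S5. In `c1coc([CH:6]=[CH2:9])c1` a furan ring sits on C6 through the ring carbon next to the ring oxygen, while C9 is the bare methylene end of the double bond. Two pairings are open. The substituted carbon at carbon path forms C1-C6 and S5-C9, as in `CCC[C:1]#[N+:2][S-:5].c1coc([CH:6]=[CH2:9])c1>>CCC[C:1]1=[N:2][S:5][CH2:9][C@H:6]1c1ccco1`. The substituted carbon at sulfur path forms C1-C9 and S5-C6, as in `CCC[C:1]#[N+:2][S-:5].c1coc([CH:6]=[CH2:9])c1>>CCC[C:1]1=[N:2][S:5][C@@H:6](c2ccco2)[CH2:9]1`. In each path C1-N2 drops to a double bond and C6-C9 drops to a single bond. Each product, `CCCC1=NSC[C@H]1c1ccco1` and `CCCC1=NS[C@@H](c2ccco2)C1`, holds a five-membered ring. In the first product the furan-bearing carbon is bonded to the propyl-bearing carbon, and in the second it is bonded to sulfur.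

The forecaster reasoned that both frontier orbitals of the alkene would have their larger lobe on C9. It reasoned that the furan ring would share the density at C6. The forecaster thought that the empty orbital of the first molecule would sit mainly on C1 and the occupied orbital on S5. The forecaster mistakenly held that matching the large lobes would then pair C1 with C9 and S5 with C6, whichever way the electrons would flow; that is so only for flow from the alkene, as flow into the alkene would pair S5 with C9. The forecaster argued that the furan-bearing C6 would also be better placed at the long, soft sulfur end than beside the propyl chain on C1. The forecaster expected that the substituted carbon at sulfur path would have the lower barrier. The forecaster reasoned that the size of the gap should be limited since the two ends of the first molecule should not be extremely different in size.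

What follows is electronic energy at ωB97M-V/def2-TZVP on geometries from B3LYP-D3(BJ)/def2-SVP in the gas phase wherever nothing else is named, with each barrier counted from the separated molecules. The blind forecast that the substituted carbon at sulfur path would have the lower barrier does not hold: the barrier in electronic energy above the separated molecules at ωB97M-V/def2-TZVP//B3LYP-D3(BJ)/def2-SVP in the gas phase on the substituted carbon at carbon path, 7.2 kcal/mol, is lower than that on the substituted carbon at sulfur path, 8.6 kcal/mol. As to the size of the gap, the blind forecast of 2.5 kcal/mol for the gap by which the substituted carbon at sulfur path would lie below the other, both barriers taken in electronic energy above the separated molecules at ωB97M-V/def2-TZVP//B3LYP-D3(BJ)/def2-SVP in the gas phase, came out 3.9 kcal/mol too large. Between the two paths, the barrier in electronic energy above the separated molecules at ωB97M-V/def2-TZVP//B3LYP-D3(BJ)/def2-SVP in the gas phase of the substituted carbon at sulfur path lies 1.4 kcal/mol above that of the substituted carbon at carbon path. At ωB97M-V/def2-TZVP, the substituted carbon at carbon path is favoured over the substituted carbon at sulfur path, of the paths computed. Of the two levels tried, B3LYP-D3(BJ)/def2-SVP names the other path, in that the barrier in electronic energy above the separated molecules at B3LYP-D3(BJ)/def2-SVP in the gas phase on the substituted carbon at carbon path, 3.1 kcal/mol, is higher than that on the substituted carbon at sulfur path, 2.0 kcal/mol. Turning to the products, the reaction energy in electronic energy between the separate, relaxed molecules of the two sides at ωB97M-V/def2-TZVP//B3LYP-D3(BJ)/def2-SVP in the gas phase on the substituted carbon at carbon path, -47.0 kcal/mol, and that on the substituted carbon at sulfur path, -47.5 kcal/mol, are about the same.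

What sets the two transition states apart? By bond order is meant the Wiberg bond order in the IAO basis, by charge the IAO charge, at B3LYP-D3(BJ)/def2-SVP. The transition state is early in both paths. For the forming bonds, the mean share of their change in bond order that the two forming bonds have made at the transition state of the substituted carbon at carbon path, 32%, is larger than that at the transition state of the substituted carbon at sulfur path, 26%. As for the balance between the two new bonds, the synchronicity at the transition state of the substituted carbon at carbon path, 0.93, is larger than that at the transition state of the substituted carbon at sulfur path, 0.78. Bond by bond, S5-C9 and C1-C6 are about equally far along at the transition state of the substituted carbon at carbon path.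

The charges come next. At the propyl-bearing carbon, the charge on C1 at the transition state of the substituted carbon at carbon path, 0.13 e, and that at the transition state of the substituted carbon at sulfur path, 0.12 e, are about the same. The alkene carbons carry -0.19 e on C6 at the transition state of the substituted carbon at carbon path and -0.28 e on C9. The same two carbons carry -0.14 e on C6 at the transition state of the substituted carbon at sulfur path and -0.31 e on C9. At the sulfur end, the charge on S5 at the transition state of the substituted carbon at carbon path, 0.03 e, is more positive than that at the transition state of the substituted carbon at sulfur path, -0.03 e.

Does this charge go along with the barrier in this pair?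

In this pair the lower barrier in electronic energy above the separated molecules at ωB97M-V/def2-TZVP//B3LYP-D3(BJ)/def2-SVP in the gas phase goes with the more positive charge on S5 at the transition state.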